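What could the forecaster see? It had the structures of the step and the bonds that change: `CO[C:8]1=[CH:11][C@@H:4]2[O:9][C:1](=O)[C@H:5]1[C:2](C(F)(F)F)=[C:10]2C>>CO[c:8]1[cH:11][cH:4][c:10](C)[c:2](C(F)(F)F)[cH:5]1.O=[C:1]=[O:9]`. It had no number of the calculation: no energy, no length and no bond order.

As drawn, from left to right, this step is a retro-Diels-Alder loss of carbon dioxide from the bicyclic adduct of a 2-pyrone and an alkyne.

Read the drawing atom by atom. A bridge of O9 and C1 spans the six-membered carbon ring, with O9 on C4 and C1 on C5. C1 also carries the carbonyl oxygen. The methoxy group stands on C8, the trifluoromethyl group on C2 and the methyl group on C10. C5-C1 and C4-O9 break, and the carbon ring is left as the benzene ring of `COc1ccc(C)c(C(F)(F)F)c1`, beside `O=C=O`.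

From that much, what could be said about the path? The forecaster reasoned that the gain of a benzene ring and of carbon dioxide would make the step strongly exothermic. It concluded that the saddle point should come early, with both bonds still short of rupture. The forecaster judged that the methoxy group on C8 would help C5-C1 to break, which is probably mistaken, as that group donates through C8-C11 towards C4 and is placed to help C4-O9 instead. The forecaster reasoned that the supposed help to C5-C1 should ease the barrier. The forecaster thought the carbon-oxygen bond the weaker of the two, and it expected C4-O9 to stand longer than C5-C1 at the saddle point.

Each of these claims needs its own number, and the lengths are the plainest place to start. What does C5-C1 measure in the reactant and at the saddle point? The calculation shows a C5-C1 distance of 1.55 Å at the reactant end of the path and a C5-C1 distance of 1.69 Å at the transition state. The forecast of 1.95 Å for C5-C1 was 0.26 Å too long.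

The same question goes to the other bond of the bridge. The optimised structures have a C4-O9 distance of 1.47 Å at the reactant end of the path and a C4-O9 distance of 1.93 Å at the transition state. The forecast of 2.05 Å for C4-O9 was 0.12 Å too long, which counts as a hit.

A distance alone does not tell how much of a bond remains, so a second measure is needed. Charges are IAO charges and bond orders are Wiberg bond orders in the IAO basis, at B3LYP-D3(BJ)/def2-SVP. The saddle point carries a C5-C1 bond order of 0.72 at the transition state and a C4-O9 bond order of 0.44. What of the two ring bonds drawn double in the reactant? Here the computed structure has a C8-C11 bond order of 1.52 at the transition state and a C2-C10 bond order of 1.70.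

Set against the products, these values give a measure of progress. C5-C1 has covered 21% of the way to its product bond order at the transition state, and C4-O9 has covered 50% of the way to its product bond order. The two breaking bonds have made 35% of their change in bond order on average. As to the place of the saddle point on the path, the blind forecast that the transition state would be early holds: the saddle point is early. The sequence is the next thing to ask about. Along the path C4-O9 changes before C5-C1, and along the path the bonds change in one stage.

One thing is still missing, and that is the energy. Unless something else is named, an energy here is an electronic energy at ωB97M-V/def2-TZVP on geometries from B3LYP-D3(BJ)/def2-SVP in the gas phase, and a barrier is counted from the reactant at its lowest located minimum. What is the balance between the two ends of the step? The calculation arrives at a reaction energy of -40.1 kcal/mol in electronic energy between the separate, relaxed molecules of the two sides at ωB97M-V/def2-TZVP//B3LYP-D3(BJ)/def2-SVP in the gas phase.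

That balance leaves the climb open, and a single method is a thin basis for judging it. How high is the saddle point, then, across the methods that were tried? In the calculation, the barrier in electronic energy above the reactant at its lowest located minimum in the gas phase, always with the saddle point and the minima on both sides as optimised at B3LYP-D3(BJ)/def2-SVP, comes to 16.1 kcal/mol at B3LYP-D3(BJ)/def2-SVP, 16.1 kcal/mol at B3LYP/6-31G(d), 15.1 kcal/mol at B3LYP-D3(BJ)/6-31G(d), 19.4 kcal/mol at ωB97X-D/6-311+G(d,p) and 21.0 kcal/mol at ωB97M-V/def2-TZVP. The blind forecast of 23.0 kcal/mol for the barrier in electronic energy above the reactant at its lowest located minimum at ωB97M-V/def2-TZVP//B3LYP-D3(BJ)/def2-SVP in the gas phase was 2.0 kcal/mol too high, which counts as a hit.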